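Which bonds change between which labelled atoms in the step `C[C:3]1=[C:4](Br)[C:8](=O)[C:5](=[O:6])[N:1]1C>>C/[C:3]([C:4](Br)=[C:8]=O)=[N:1]\C.[C-:5]#[O+:6]`, and how high is its barrier? The reactant `C[C:3]1=[C:4](Br)[C:8](=O)[C:5](=[O:6])[N:1]1C` is a five-membered ring of N1, C3, C4, C8 and C5. A methyl group sits on N1 and another on C3, a bromine atom sits on C4, and C8 and C5 each carry a carbonyl oxygen, the one on C5 being O6. C3 and C4 share the double bond of the ring.

The step drawn here, read from left to right, is a loss of carbon monoxide from a pyrrole-2,3-dione to an imidoylketene.

Two bonds break, N1-C5 and C5-C8, and these are the two ring bonds of C5. C5 and O6 make up carbon monoxide, `[C-:5]#[O+:6]`, drawn with a triple bond between them, a negative formal charge on C5 and a positive one on O6. The other product, `C/[N:1]=[C:3](\C)[C:4](Br)=[C:8]=O`, is an open chain. N1-C3 rises to a double bond, with a methyl group on each of its two ends. C4-C3 drops to a single bond. C8-C4 rises to a double bond. C8 now stands between two double bonds, one to C4 and one to its oxygen.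

The structures are the gas-phase ones throughout, and a solvent model is laid on them in single-point calculations; the level is B3LYP-D3(BJ)/def2-SVP throughout, and the kind of energy is electronic; barriers are heights above the reactant at its lowest located minimum. For this step a barrier of 57.1 kcal/mol in a conductor-like polarizable continuum model of acetonitrile stands beside one of 59.0 kcal/mol in the SMD (solvation model based on density) continuum model of acetonitrile, and the shift is +1.9 kcal/mol. With 245 steps of this class counted, the median shift of the barrier is +1.6 kcal/mol; eight of ten lie between +1.3 kcal/mol and +1.9 kcal/mol; this step, itself counted, lies at the upper edge of that span. Turning to a further step of this class, to get the barrier in the SMD model of acetonitrile, add 1.6 kcal/mol to the one in the conductor-like model of acetonitrile, plus or minus 0.3 kcal/mol, the farthest that the span runs from its median; the margin takes up the spread of the shift: how near a continuum model comes to a real solvent is another matter. Carried out on this step, the rule gives 57.1 kcal/mol plus 1.6 kcal/mol, that is 58.7 kcal/mol; computed in the SMD model of acetonitrile, the barrier is 59.0 kcal/mol, and that leaves 0.3 kcal/mol, inside the margin; had nothing been added, 1.9 kcal/mol would lie between the two.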